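Start with the bonds in this step, `COC[C@@H]1C[C@H:4]2[CH:2]=[N:9][C@@H:6]1[N:8]=[N:1]2>>COC[C@@H]1C[CH:4]=[CH:2][N:9]=[CH:6]1.[N:1]#[N:8]`: C4-N1 and N8-C6 have to break. Once they go, N1 and N8 leave together as a molecule of nitrogen, `N#N`. What do you have left? A six-membered ring, `COC[C@H]1[CH:6]=[N:9][CH:2]=[CH:4]C1`. Now read its double bonds off the drawing: C4-C2 rises to a double bond, C6-N9 rises to a double bond, and N9-C2 drops to a single bond; in the departing nitrogen, N1-N8 rises to a triple bond.

Now for the one change between the two reactions. In the hydrogen member, `[CH:2]1=[N:9][C@H:6]2CC[C@@H:4]1[N:1]=[N:8]2`, a two-carbon bridge joins C4 and C6, and it carries only hydrogens. In the methoxymethyl member, `COC[C@@H]1C[C@H:4]2[CH:2]=[N:9][C@@H:6]1[N:8]=[N:1]2`, a methoxymethyl group stands on the bridge carbon bonded to C6. You can see that the group sits on neither C4 nor C6: it is next to an atom that loses a bond. So you have three questions to put. What happens to the barrier? Is N8-C6, the breaking bond beside the group, touched differently from C4-N1? And where does each reaction end?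

Before any energy, here is the convention: barriers are counted from the reactant at its lowest located minimum; unless something else is named they are given in electronic energy, in the gas phase, at ωB97M-V/def2-TZVP//B3LYP-D3(BJ)/def2-SVP. What of the barrier, then? In the calculation, from the hydrogen member to the methoxymethyl member the barrier in electronic energy above the reactant at its lowest located minimum at ωB97M-V/def2-TZVP//B3LYP-D3(BJ)/def2-SVP in the gas phase goes up by 1.4 kcal/mol, from 11.4 kcal/mol to 12.8 kcal/mol.

Next, you look at each transition state, and for that you need one definition: bond orders are Wiberg bond orders in the IAO basis, at B3LYP-D3(BJ)/def2-SVP. Where on the path do these saddle points sit? The transition state is early in both members. Take the methoxymethyl member, with the group beside N8-C6, and ask how that bond stands against C4-N1. C4-N1 and N8-C6 are about equally far along at the transition state of the methoxymethyl member. Now put the question to the other member: at the transition state of the hydrogen member, C4-N1 and N8-C6 are about equally far along. Set the two members side by side and you find that the two members are about the same in the mean share of their change in bond order that the two breaking bonds have made, the share of its change in bond order that C4-N1 has made, the share of its change in bond order that N8-C6 has made and the synchronicity, all at the transition state.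

Where does the step end? The reaction energy in electronic energy between the separate, relaxed molecules of the two sides at ωB97M-V/def2-TZVP//B3LYP-D3(BJ)/def2-SVP in the gas phase for the hydrogen member, -33.2 kcal/mol, and that for the methoxymethyl member, -33.1 kcal/mol, are about the same. Finally, back to the barriers: the barrier in electronic energy above the reactant at its lowest located minimum at B3LYP-D3(BJ)/def2-SVP in the gas phase for the methoxymethyl member, 9.1 kcal/mol, is higher than that for the hydrogen member, 7.7 kcal/mol.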